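`C=CC[N:1]=[N+:8]=[N-:2].C[C:5](C)=[CH2:9]>>C=CC[N:1]1[N:8]=[N:2][CH2:9][C:5]1(C)C`

`C[N:1]=[N+:8]=[N-:2].C[C:5](C)=[CH2:9]>>C[N:1]1[N:8]=[N:2][CH2:9][C:5]1(C)C`

The two reactions drawn here belong to one class: read from left to right, each is a 1,3-dipolar cycloaddition of an azide to an alkene.

The allyl member and the methyl member share their alkene, isobutene, whose C5 carries two methyl groups and whose C9 is a methylene end joined to C5 by a double bond. They also share the azide chain of N1, N8 and N2: N8 is the central nitrogen with a formal positive charge, N2 the terminal nitrogen with a formal negative charge, and N1 the nitrogen that bears the substituent. In each reaction two bonds form, N1-C5 and N2-C9. The C5-C9 double bond drops to a single bond, and the N1-N8 double bond drops to a single bond; no bond breaks outright, as each of these atom pairs stays connected. The one group that is changed stands on N1, an atom that gains a bond: it is an allyl group in the allyl member and a methyl group in the methyl member. The allyl group is attached through its methylene carbon, which separates its own carbon-carbon double bond from N1; that double bond stands unchanged in the product. Each product is a triazoline, a five-membered ring of N1, N8, N2, C9 and C5 with a double bond between N8 and N2 and two methyl groups on C5.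

All barriers here are electronic energies from one level, B3LYP-D3(BJ)/def2-SVP; the geometries come from the gas phase for both media; either member's barrier starts from the separated molecules; gaps of 1.0 kcal/mol or less are left uncalled. The allyl member comes to a barrier of 14.1 kcal/mol in the gas phase, the methyl member to one of 14.8 kcal/mol; with 0.7 kcal/mol between the two, the barriers are too close to call. The allyl member's barrier stands at 14.8 kcal/mol and the methyl member's at 16.0 kcal/mol in a conductor-like polarizable continuum model of acetonitrile: the two lie 1.2 kcal/mol apart, and the allyl member has the lower barrier. The change from the gas phase to the conductor-like model of acetonitrile moves the allyl member's barrier by +0.7 kcal/mol and the methyl member's by +1.2 kcal/mol; the gap, the methyl member's barrier less the allyl member's, goes from +0.7 kcal/mol to +1.2 kcal/mol: a move of 0.5 kcal/mol. Over 490 counted pairs, made of 505 reactions of this class, barriers move by 1.4 kcal/mol in the median, gaps by 0.5 kcal/mol, each taken without its sign; in eight of ten pairs the gap moves by 1.1 kcal/mol at most; 278 of the pairs have a gap that is called in the gas phase: in the conductor-like model of acetonitrile the order is kept in 228 of these, turned round in none and too close to call in 50; the count takes in this pair too. When a further pair of the class is taken up, what the gap is in the gas phase serves as the estimate in the conductor-like model of acetonitrile, and eight of ten stay within 1.1 kcal/mol of that; a single barrier is another matter: its median move, 1.4 kcal/mol, is at least twice the gap's, 0.5 kcal/mol; the 1.1 kcal/mol comes from the spread of the gaps' moves and says nothing of the error of the continuum model. Here the gap moves by 0.5 kcal/mol, which is within the allowance of 1.1 kcal/mol; too close to call in the gas phase, the pair's order is called in the conductor-like model of acetonitrile: the allyl member has the lower barrier.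

How often such an estimate holds was counted on some computed cases of the class; for further cases it may hold less often.

With the geometries unchanged, a better level, ωB97M-V/def2-TZVP, gives gas-phase barriers of 21.1 kcal/mol for the allyl member and 21.1 kcal/mol for the methyl member.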